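In the alkyne `CC(C)(c1ccoc1)[C:6]#[CH:4]`, the triple bond ends at C4, which carries one hydrogen, and at C6, which carries no hydrogen and is bonded to a carbon bearing two methyl groups and a furan ring. That furan ring is joined through a ring carbon that has no bond to the ring oxygen. The partner on the same side, `C1CO[BH:9]O1`, has B9 bonded to H9 and to two oxygen atoms. This borane is a five-membered ring of one boron, two oxygens and two methylene carbons. The other side of the step is a single molecule, `CC(C)(c1ccoc1)[C:6](=[CH2:4])[B:9]1OCCO1`. As drawn, from left to right, this step is a hydroboration of an alkyne by a free monomeric borane, boron and hydrogen adding to one side over four centres.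

Two bonds form and one breaks. C6-B9 is a new bond, C4-H9 is a new bond, and B9-H9 is lost. The hydrogen H9 passes from B9 to C4. C6-C4, drawn as a triple bond in the alkyne, is drawn as a double bond in the product. Boron therefore stands on the alkyne carbon that had no hydrogen, and the incoming hydrogen stands on the carbon that already had one. C4 carries two hydrogens in the product and forms a methylene end of the alkene. C6 has three neighbours: C4, B9 and the carbon with the two methyl groups and the furan ring. B9 also has three neighbours, C6 and the two ring oxygens, and has no hydrogen left.

The two levels differ in how the energy is computed, not in the structures: the geometries are those of B3LYP-D3(BJ)/def2-SVP; the energies are electronic, in the gas phase; reaction energies are differences between the separate, relaxed molecules of the two sides. This step's reaction energy is -45.8 kcal/mol at M06-2X/def2-TZVP and -48.1 kcal/mol at ωB97M-V/def2-TZVP: a shift of -2.3 kcal/mol. Among the 155 steps counted for this class, the median shift is -1.9 kcal/mol, with eight of ten between -2.3 kcal/mol and -1.5 kcal/mol; among those counted, this step lies at the lower end of that span. For a further step of this class, take 1.9 kcal/mol off its reaction energy at M06-2X/def2-TZVP to estimate the one at ωB97M-V/def2-TZVP, allowing 0.4 kcal/mol, that span's farthest reach from its median; the margin is on the shift between the two levels alone, not on how accurate either level is. Applied to this step, the rule turns -45.8 kcal/mol into -47.7 kcal/mol (less 1.9 kcal/mol), against -48.1 kcal/mol at ωB97M-V/def2-TZVP; the difference, 0.4 kcal/mol, is inside the margin; without the median shift the two values lie 2.3 kcal/mol apart.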